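Take the reaction as drawn, `[CH2:1]=[N+:4]=[N-:2].C/[CH:8]=[CH:6]/[N+](=O)[O-]>>C[C@@H:8]1[N:2]=[N:4][CH2:1][C@H:6]1[N+](=O)[O-]`, and look at what sits on the reacting atoms: a nitro group on C6, a methyl group on C8 and two hydrogens on C1. As drawn, from left to right, this step is a 1,3-dipolar cycloaddition of a diazo compound to an alkene. What are the two molecules on the left? You have diazomethane, with C1 bonded to the central nitrogen N4, which carries the formal positive charge, and N2 at the end, which carries the formal negative charge. Beside it stands a nitroalkene with a trans double bond between C6 and C8, each carbon bearing one hydrogen. And on the right? You have one five-membered ring of C1, N4, N2, C8 and C6, with N2 and N4 doubly bonded and without formal charge. Which bonds are new? C1-C6 forms, and N2-C8 forms. Which are gone? No bond breaks as drawn: C1-N4 drops to a single bond, and C6-C8 drops to a single bond. In the ring, C6 and C8 are stereocentres. Both levels are run on one set of geometries, from B3LYP-D3(BJ)/def2-SVP; a reaction energy is the difference between the separate, relaxed molecules of the two sides; electronic energies in the gas phase are used throughout. From B3LYP-D3(BJ)/def2-SVP to ωB97M-V/def2-TZVP this step's reaction energy goes from -33.1 kcal/mol to -38.8 kcal/mol; the shift is -5.7 kcal/mol. For this class (719 counted steps), the median shift is -5.9 kcal/mol and eight of ten fall between -7.4 kcal/mol and -4.4 kcal/mol; this step is among those counted and lies inside that span. With a further step of this class in hand, take 5.9 kcal/mol off the value at B3LYP-D3(BJ)/def2-SVP, and the result estimates that step's reaction energy at ωB97M-V/def2-TZVP, give or take 1.5 kcal/mol, that span's farthest reach from its median; such a margin covers the move from one level to the other and says nothing of the error left at the second. On this step: -33.1 kcal/mol less 5.9 kcal/mol gives -39.0 kcal/mol; the calculation at ωB97M-V/def2-TZVP has -38.8 kcal/mol, 0.2 kcal/mol away, inside the margin.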